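`[CH:5]#[N+:3][O-:4].O=[N+]([O-])/[CH:7]=[CH:2]/C1CC1`

The bonds of this reaction change in a ring of five atoms: C5, N3, O4, C7 and C2. Three of them come from one reactant, `[CH:5]#[N+:3][O-:4]`, an open chain in which C5 carries a hydrogen and is triply bonded to N3, and N3 is singly bonded to O4. As drawn, N3 has a formal positive charge and O4 a formal negative one. The remaining two atoms come from the other reactant, `O=[N+]([O-])/[CH:7]=[CH:2]/C1CC1`, an alkene whose double bond joins C7 to C2. C7 bears a nitro group and one hydrogen; C2 bears a cyclopropyl group and one hydrogen. These two groups stand trans across the double bond. The nitro group is attached through its own nitrogen, an atom distinct from N3 and outside the ring of reacting atoms. The cyclopropyl group is a three-membered carbon ring attached through one of its carbons, and it remains intact in the drawn product.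

Two new bonds join the reactants: C5-C2 forms at one end of the chain and O4-C7 forms at the other. In the same step C5-N3 drops to a double bond and C2-C7 drops to a single bond. The product, `O=[N+]([O-])[C@H:7]1[O:4][N:3]=[CH:5][C@@H:2]1C1CC1`, is a five-membered ring of one oxygen, one nitrogen and three carbons. Going round it from O4, one meets N3, then C5, C2 and C7, and so returns to O4. C5 retains its hydrogen. The nitro group ends up on C7, the ring carbon bonded to O4, and the cyclopropyl group on C2, the ring carbon bonded to C5. C7 and C2 are both stereocentres in the product as drawn. The formal charges that remain there lie within the nitro group.

For this reaction's class there is a card, counted over 40 reactions that we computed ourselves; as drawn, each is a 1,3-dipolar cycloaddition of a nitrile oxide to an alkene, and each has a path that joins its two ends; all of them pair a nitrile oxide with an (E)-1,2-disubstituted alkene, come from parent structures in which the group on the nitrile oxide's carbon and the (E) group on the beta carbon of the nitroalkene are varied, and have 10 to 12 non-hydrogen atoms in all. At ωB97M-V/def2-TZVP//B3LYP-D3(BJ)/def2-SVP in the gas phase, all energies are electronic; a barrier counts from the separated molecules. The card's median barrier is 12.3 kcal/mol, and eight of ten of its barriers lie between 8.7 kcal/mol and 15.9 kcal/mol. Tried on its own members, each left out in turn, the median of the others misses the calculated barrier by 3.2 kcal/mol on the mean; 22% of these estimates lie within two kcal/mol. Left out in its turn, this reaction is given 11.7 kcal/mol. Its calculated barrier is 15.7 kcal/mol. That lies inside the span of the card's middle eight tenths. The estimate is 4.0 kcal/mol too low; this miss is larger than the card's mean error, 3.2 kcal/mol. At the saddle point, for C5-C2 eight of ten of the card's reactions have 2.09 Å to 2.25 Å, the card estimates 2.19 Å, and the calculation gives 2.10 Å; for O4-C7 eight of ten of the card's reactions have 2.24 Å to 2.38 Å, the card estimates 2.31 Å, and the calculation gives 2.35 Å. The saddle point is early, judged by how far the bond changes have come.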